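For later rereading. The step as drawn: `c1ccc([C:8](=[O:4])[N-:5][N+:9]#[C:7]c2ccccn2)cc1>>c1ccc(-[c:8]2[o:4][c:7](-c3ccccn3)[n:9][n:5]2)cc1`. C8 carries the phenyl ring, the carbonyl oxygen O4 and N5, which holds the formal minus charge. C7 carries the pyridine ring, joined through the carbon next to the ring nitrogen, and is triply bonded to N9, which holds the formal plus charge. The step drawn here, read from left to right, is a ring closure of an N-acyl nitrile imine to a 1,3,4-oxadiazole.

Bookkeeping from the drawing: one bond forms, C7-O4, and none breaks. The new ring in the product has five members: one oxygen, two nitrogens and two carbons. To reach it, C8-O4 drops to a single bond, N5-C8 rises to a double bond and C7-N9 drops to a double bond.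

Open questions. How far has C7-O4 got at the saddle point, and where do the other three bonds stand there? Does the charge on the two atoms being joined shift on the way? How high is the climb, and where does the step end?

By bond order is meant the Wiberg bond order in the IAO basis, by charge the IAO charge, at B3LYP-D3(BJ)/def2-SVP. The optimised saddle point has C7-O4 at 2.28 Å at the transition state, to compare with C7-O4 at 1.37 Å at the product end of the path. The new bond carries a C7-O4 bond order of 0.22 at the transition state, and C7-O4 has covered 18% of the way to its product bond order. The three neighbours in the ring-to-be show a C8-O4 bond order of 1.59, a C7-N9 bond order of 2.20 and an N5-C8 bond order of 1.20. The saddle point is early, and the path runs in one stage.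

Charges next, carbon end of the new bond: 0.10 e on C7 at the reactant end of the path, then 0.19 e on C7 at the transition state. The oxygen end has -0.48 e on O4 at the reactant end of the path, then -0.47 e on O4 at the transition state.

Now the height. Energies are given in free energy (harmonic, 1 atm) at ωB97M-V/def2-TZVP//B3LYP-D3(BJ)/def2-SVP in the gas phase, unless something else is named, and a barrier is counted from the reactant at its lowest located minimum. The barrier in free energy (harmonic, 1 atm) above the reactant at its lowest located minimum in the gas phase, always with the saddle point and the minima on both sides as optimised at B3LYP-D3(BJ)/def2-SVP, comes to 7.6 kcal/mol at B3LYP-D3(BJ)/def2-SVP, 9.1 kcal/mol at M06-2X/6-311+G(d,p), 8.0 kcal/mol at M06-2X/6-31G(d), 8.1 kcal/mol at ωB97X-D/def2-TZVP and 6.1 kcal/mol at ωB97M-V/def2-TZVP. The step ends with a -38.3 kcal/mol reaction energy in free energy (harmonic, 1 atm) between the separate, relaxed molecules of the two sides at ωB97M-V/def2-TZVP//B3LYP-D3(BJ)/def2-SVP in the gas phase.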